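Start where nothing has yet changed. One partner is `C=C[C:9]#[N+:4][O-:5]`: a vinyl group sits on C9, C9 is drawn with a triple bond to N4, N4 carries a formal positive charge and O5 a formal negative one. The other partner is `C[C:7]1=[CH:6]CCCC1=O`, a six-membered ring with a ketone; C7 bears a methyl group and stands next to the carbonyl carbon, and C7 is drawn with a double bond to C6, which carries one hydrogen. The product is `C=C[C:9]1=[N:4][O:5][C@@:7]2(C)C(=O)CCC[C@@H:6]12`.

What has to happen to get from one drawing to the other? Two bonds form: C9-C6 is a new bond, and O5-C7 is a new bond. C9-N4 drops to a double bond. C6-C7 drops to a single bond. The atoms C9, N4, O5, C7 and C6 end up as a five-membered ring joined to the six-membered one along C6-C7.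

The drawings leave several things open. Where do the atoms stand near the start of the stretch in which the bonds change, and what does the energy amount to there? How high is the barrier? Where on the path does the transition state lie? Do the two new bonds close together or one after the other? And what is left to do near the product end?

Two conventions are needed ahead of any answer. For the energies, barriers are counted from the complex of the two partners; unless something else is named they are given in electronic energy, in the gas phase, at B3LYP-D3(BJ)/def2-SVP. For the bonds, bond orders are Wiberg bond orders in the IAO basis.

Now look at the two gaps that have to close, C9 to C6 and O5 to C7, close to the reactant end. In the calculation, at 4% of the stretch of the path in which the bonds change the electronic energy at B3LYP-D3(BJ)/def2-SVP in the gas phase is 9.6 kcal/mol above the complex of the two partners, with C9-C6 at 2.48 Å (bond order 0.08), O5-C7 at 2.62 Å (0.04).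

The next thing a sceptic wants is the top of the climb itself. The computed path has a barrier of 14.8 kcal/mol in electronic energy above the complex of the two partners at B3LYP-D3(BJ)/def2-SVP in the gas phase. Does that number depend on the method used for the energy? On the same geometry, a second method yields a barrier of 18.2 kcal/mol in electronic energy above the complex of the two partners at ωB97M-V/def2-TZVP//B3LYP-D3(BJ)/def2-SVP in the gas phase.

Where along the bond changes is that top reached? According to the computed path, the transition state lies at 29% of the stretch of the path in which the bonds change. How is such a position to be judged? By the bond orders, judged by how far the bond changes have come, the transition state is early.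

That leaves the matter of sequence, which the drawings alone cannot decide. Here along the path C9-C6 changes before O5-C7. Is there a resting place between the two events? The profile says that the path has a single stage.

Finally, go to the product end and look again at the same two contacts, now the ring bonds of the product. There, at 99% of the stretch of the path in which the bonds change the electronic energy at B3LYP-D3(BJ)/def2-SVP in the gas phase is 24.3 kcal/mol below the complex of the two partners, with C9-C6 at 1.54 Å (bond order 0.96), O5-C7 at 1.62 Å (0.80).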